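`C[C:1](=[C:3]=N)/[CH:4]=[CH:8]/N`

Four atoms carry every change in this step: C3, C1, C4 and C8, and at the saddle point they form a ring of four atoms. The step is `C[C:1](=[C:3]=N)/[CH:4]=[CH:8]/N>>[H]/N=[C:3]1/[C:1](C)=[CH:4][CH:8]1N`.

What do the structures say about the bonds? In the open chain `C[C:1](=[C:3]=N)/[CH:4]=[CH:8]/N`, C3 is the middle carbon of a cumulated unit: it is doubly bonded to C1 on one side and to nitrogen on the other. C1 bears the methyl group and is singly bonded to C4. C4 is doubly bonded to C8, and C8 bears the amino group.

Which bonds must change to reach `[H]/N=[C:3]1/[C:1](C)=[CH:4][CH:8]1N`? C8-C3 forms and joins the two ends of the chain. C1-C3 drops to a single bond. C1-C4 rises to a double bond. C4-C8 drops to a single bond. The nitrogen on C3 keeps its double bond and ends as the imine outside the new ring.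

Where do the geometries come from? The saddle point and the minima on both sides of it were optimised at B3LYP-D3(BJ)/def2-SVP in the gas phase. The other levels are single points on those geometries.

Three questions are open. How high is the barrier at the geometry's own level? What do the other two levels give for it? How much does the number move with each change of level?

A convention comes before any energy: what follows is electronic energy at B3LYP-D3(BJ)/def2-SVP in the gas phase wherever nothing else is named, with each barrier counted from the minimum at the reactant end of the path.

For the closure of the ring the calculation gives a barrier of 25.2 kcal/mol in electronic energy above the minimum at the reactant end of the path at B3LYP-D3(BJ)/def2-SVP in the gas phase.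

With the same name minus the dispersion term, the calculation gives a barrier of 25.7 kcal/mol in electronic energy above the minimum at the reactant end of the path at B3LYP/def2-SVP//B3LYP-D3(BJ)/def2-SVP in the gas phase.

For the third level the calculation gives a barrier of 26.4 kcal/mol in electronic energy above the minimum at the reactant end of the path at ωB97M-V/def2-TZVP//B3LYP-D3(BJ)/def2-SVP in the gas phase.

What separates the two ends of the path? At the geometry's own level the calculation gives a reaction energy in electronic energy between the minima at the two ends of the path at B3LYP-D3(BJ)/def2-SVP in the gas phase that comes to 1.5 kcal/mol. Next the calculation gives a reaction energy in electronic energy between the minima at the two ends of the path at B3LYP/def2-SVP//B3LYP-D3(BJ)/def2-SVP in the gas phase that comes to 1.9 kcal/mol. The third level yields a reaction energy in electronic energy between the minima at the two ends of the path at ωB97M-V/def2-TZVP//B3LYP-D3(BJ)/def2-SVP in the gas phase that comes to -2.6 kcal/mol.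

Now the shifts of the barrier, in the same order of levels. Set against B3LYP-D3(BJ)/def2-SVP, B3LYP/def2-SVP//B3LYP-D3(BJ)/def2-SVP moves the barrier, counted from the minimum at the reactant end of the path, by 0.5 kcal/mol, which counts as about the same, both in electronic energy in the gas phase.

Set against B3LYP-D3(BJ)/def2-SVP, ωB97M-V/def2-TZVP//B3LYP-D3(BJ)/def2-SVP raises the barrier, counted from the minimum at the reactant end of the path, by 1.2 kcal/mol, both in electronic energy in the gas phase.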